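`N=C=[C:14]=[CH2:5].C[CH:9]=[C:4]=[NH:13]>>C[CH:9]([C:14](=C=N)[CH3:5])[C:4]#[N:13]` is the first reaction. `[H]/[O+:2]=[C-:12]/[CH:6](C)OC>>CO/[C:6](C)=[CH:12]\[OH:2]` is the second reaction. Do their barriers keep their order and their distance from each other when I carry them from electronic energy all the way to free energy?

I start with the structures. I take the first reaction and read its left side. There are two molecules. One is `N=C=[C:14]=[CH2:5]`. It is an unbranched chain of three carbons and a nitrogen, with every link drawn double. C5 is the methylene end. C14 is its neighbour in the chain. The other end is a nitrogen with one hydrogen. The second molecule is `C[CH:9]=[C:4]=[NH:13]`. It has a methyl group on C9. C9 is drawn double to C4, and C4 is drawn double to N13. N13 carries H13. I commit to that reading and move on.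

What changes here? H13 leaves its nitrogen: N13-H13 breaks. It lands on the methylene carbon: H13-C5 forms. The two molecules are joined through carbon: C9-C14 forms. That makes two bonds formed and one broken. The double bonds shift along with this. C9-C4 drops to a single bond. C5-C14 drops to a single bond. C4 and N13 end as a cyano group. I trace the reacting atoms round: H13, C5, C14, C9, C4, N13, and back to H13. At the transition state they form a ring of six atoms.

The product is `C[CH:9]([C:14](=C=N)[CH3:5])[C:4]#[N:13]`. C9 now holds its methyl group, its own hydrogen, the cyano carbon C4 and C14. C5 has become a methyl group. C14 keeps its double bond to the next carbon, and that carbon stays double to the nitrogen at the end of the chain. Two molecules have become one.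

Now the second reaction. One molecule goes in, `[H]/[O+:2]=[C-:12]/[CH:6](C)OC`. O2 carries a hydrogen and a formal positive charge. C12 carries a formal negative charge and is drawn double to O2. C12 has no hydrogen of its own. C6 is its neighbour and bears a methyl group, a methoxy group and H6.

What changes? H6 moves to the neighbouring carbon. C6-H6 breaks. C12-H6 forms. C6-C12 rises to a double bond. C12-O2 drops to a single bond. At the transition state C6, C12 and H6 form a ring of three atoms. O2 stands outside that ring. The product is `CO/[C:6](C)=[CH:12]\[OH:2]`. The formal charges are gone. O2 is a plain hydroxyl oxygen. The new double bond bears the hydroxyl group at C12 and the methoxy and methyl groups at C6.

I set the two drawings side by side. Both move a hydrogen onto a carbon. In one it comes from nitrogen, in the other from carbon. One reaction builds a carbon-carbon bond between two chains. The other builds no bond between heavy atoms and rearranges what it has. One has nitrogen in it, the other oxygen. One is drawn without formal charges throughout, the other starts with two and ends with none. The rings at the transition states differ in size. They differ in many ways, and I keep that in mind.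

I take stock of what goes in: two molecules go into the first reaction, one into the second reaction; in both a hydrogen is among the atoms whose bonds form or break.

Now I need energies.

The first reaction's barriers are counted from the separated molecules, the second's from the minimum at the reactant end of the path; all stand at ωB97M-V/def2-TZVP on geometries from B3LYP-D3(BJ)/def2-SVP in the gas phase. The frequencies at B3LYP-D3(BJ)/def2-SVP give the zero-point and thermal terms; the temperature is 298.15 K. From electronic energy to free energy, the first reaction's barrier in kcal/mol reads 15.1, 14.1 (zero-point energy added), 13.2 (enthalpy), 26.1 (free energy, harmonic, 1 atm), 24.5 (free energy, low modes after Grimme, 1 M). For the second reaction, in kcal/mol: 15.1 in electronic energy, 12.7 with zero-point energy, 12.5 as an enthalpy, 13.1 as a free energy (harmonic, 1 atm), 13.1 as a free energy (low modes after Grimme, 1 M).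

What happens to each barrier at the step from enthalpy to free energy? The calculation finds that going from enthalpy to free energy (harmonic, 1 atm) moves the first reaction's barrier by +12.9 kcal/mol and the second reaction's by +0.6 kcal/mol: the first reaction's step is the higher by 12.3 kcal/mol.

How does each of these steps sit among computed reactions of its own kind? Among the 1,302 computed reactions from two molecules the step from enthalpy to free energy has a median of +12.4 kcal/mol and its first and last tenth at +10.4 kcal/mol and +14.0 kcal/mol: the first reaction's, +12.9 kcal/mol, lies between these two tenths. The second reaction's step from enthalpy to free energy, +0.6 kcal/mol, lies between the first and the last tenth of the 6,951 computed reactions from one molecule: median +0.4 kcal/mol, first and last tenth -0.7 kcal/mol and +1.7 kcal/mol.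

The standard state is still to be moved.

Moving the standard state from 1 atm to 1 M lowers the free-energy barrier by 1.9 kcal/mol at 298.15 K (RT ln 24.46) where two molecules become one saddle point, as in the first reaction, and leaves it as it is where one species goes in, as in the second reaction.

I return to my opening question. In the calculation, in electronic energy the two barriers lie within 1.0 kcal/mol of each other; in free energy (low modes after Grimme, 1 M) the first reaction's is the higher by 11.4 kcal/mol.

How do other pairs of this kind behave? The step from enthalpy to free energy is the higher for the reaction from two molecules, as in 100 of 100 pairs of this kind. At the saddle point the two partners are one structure: what were free motions of two whole molecules are vibrations of one; that costs entropy, and so free energy at 298.15 K.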